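`CCC/C(C)=[C:2]1\[CH2:7][C:4](=O)[O:8]1`

The reactant is built on a four-membered ring with one oxygen atom in it. C2 carries the exocyclic double bond to a carbon that bears a methyl and a propyl group, and it is also joined to the ring oxygen O8 and to the methylene C7. C4 is bonded to C7 and O8 and carries the carbonyl oxygen. The step as drawn is `CCC/C(C)=[C:2]1\[CH2:7][C:4](=O)[O:8]1>>CCCC(C)=[C:2]=[O:8].O=[C:4]=[CH2:7]`.

The step drawn here, read from left to right, is a [2+2] cycloreversion of a 4-alkylidene beta-lactone to two ketenes.

C7-C2 and C4-O8 break, while C7-C4 and O8-C2 each rise to a double bond. On one side this leaves C2 doubly bonded to O8, with the carbon bearing the methyl and propyl groups still attached. On the other side, the carbonyl carbon C4 ends up doubly bonded to the methylene C7.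

From these structures one would expect ring opening to ease the barrier relative to an ordinary ester fragmentation. The forecaster mistakenly thought that the double bond already at C2 would spare that atom from building a new pi bond from scratch, though C2 must still form one to O8. It reasoned that the methyl and propyl groups should stabilise the developing ketene somewhat. The forecaster reasoned that the loss of two strong bonds would still cost energy. The forecaster expected a climb in electronic energy overall because ketenes should be high-energy species. It reasoned that the ester carbonyl and the ring bonds lost would outweigh the new carbon-oxygen pi bonds, but this tally is mistaken, as the carbonyl at C4 is kept and one of the new pi bonds is carbon-carbon. Relief of the ring was thought to recover part of that cost.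

For the calculation's numbers, unless something else is named, an energy here is an electronic energy at ωB97M-V/def2-TZVP on geometries from B3LYP-D3(BJ)/def2-SVP in the gas phase, and a barrier is counted from the reactant at its lowest located minimum. The calculation finds a 54.8 kcal/mol barrier in electronic energy above the reactant at its lowest located minimum at ωB97M-V/def2-TZVP//B3LYP-D3(BJ)/def2-SVP in the gas phase. The blind forecast of 40.0 kcal/mol for the barrier in electronic energy above the reactant at its lowest located minimum at ωB97M-V/def2-TZVP//B3LYP-D3(BJ)/def2-SVP in the gas phase came out 14.8 kcal/mol too low.

The same saddle point can also be quoted in other kinds of energy. Zero-point energy is the vibrational energy that a molecule keeps even at absolute zero. Including it leaves a 51.7 kcal/mol barrier in electronic energy with zero-point energy above the reactant at its lowest located minimum at ωB97M-V/def2-TZVP//B3LYP-D3(BJ)/def2-SVP in the gas phase. Enthalpy brings a 52.1 kcal/mol barrier in enthalpy above the reactant at its lowest located minimum at ωB97M-V/def2-TZVP//B3LYP-D3(BJ)/def2-SVP in the gas phase. Free energy then brings a 51.1 kcal/mol barrier in free energy (harmonic, 1 atm) above the reactant at its lowest located minimum at ωB97M-V/def2-TZVP//B3LYP-D3(BJ)/def2-SVP in the gas phase. The treatment of low modes gives a 51.3 kcal/mol barrier in free energy (low modes after Grimme, 1 atm) above the reactant at its lowest located minimum at ωB97M-V/def2-TZVP//B3LYP-D3(BJ)/def2-SVP in the gas phase. The standard state comes next, with a 51.1 kcal/mol barrier in free energy (harmonic, 1 M) above the reactant at its lowest located minimum at ωB97M-V/def2-TZVP//B3LYP-D3(BJ)/def2-SVP in the gas phase beside a 51.3 kcal/mol barrier in free energy (low modes after Grimme, 1 M) above the reactant at its lowest located minimum at ωB97M-V/def2-TZVP//B3LYP-D3(BJ)/def2-SVP in the gas phase.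

The count also has a second starting point, which gives a 54.3 kcal/mol barrier in electronic energy above the minimum at the reactant end of the path at ωB97M-V/def2-TZVP//B3LYP-D3(BJ)/def2-SVP in the gas phase.

Where the step leads is the last question. The path ends with a reaction energy in electronic energy between the minima at the two ends of the path at ωB97M-V/def2-TZVP//B3LYP-D3(BJ)/def2-SVP in the gas phase that comes to 27.5 kcal/mol. The calculation also yields a reaction energy in electronic energy between the minima at the two ends of the path at B3LYP-D3(BJ)/def2-SVP in the gas phase that comes to 25.2 kcal/mol. The step leads to a reaction energy in electronic energy between the separate, relaxed molecules of the two sides at ωB97M-V/def2-TZVP//B3LYP-D3(BJ)/def2-SVP in the gas phase that comes to 31.5 kcal/mol. The blind forecast of 20.0 kcal/mol for the reaction energy in electronic energy between the separate, relaxed molecules of the two sides at ωB97M-V/def2-TZVP//B3LYP-D3(BJ)/def2-SVP in the gas phase came out 11.5 kcal/mol too low.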